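Take a look at this step, with its reacting atoms labelled: `Clc1ccc([C:7](=[O:6])[CH2:1][B:4]2OCCCO2)cc1>>Clc1ccc([C:7]([O:6][B:4]2OCCCO2)=[CH2:1])cc1`. You have to make B4-O6 and you have to break B4-C1. What does that do to the rest of the drawing? C1-C7 rises to a double bond, and C7-O6 drops to a single bond. So boron leaves C1 and ends up on O6, and C7 stands between those two atoms in the chain. What stays as it was? C1 keeps its two hydrogens, C7 keeps the chlorine-bearing benzene ring, and boron keeps its own six-membered ring of two oxygens and three carbons. The step drawn here, read from left to right, is a 1,3-shift of boron from carbon to oxygen in an alpha-boryl ketone.

Now, how do you get a number for such a step? The saddle point and the minima on both sides were optimised at B3LYP-D3(BJ)/def2-SVP in the gas phase. The two other levels you meet here, B3LYP/6-31G(d) and PBE0-D3(BJ)/def2-SVP, are single points on those geometries. That leaves three open questions. How far does each single point shift the barrier, and in which direction? How high is the barrier at each of the three levels? And what becomes of the reaction energy? For all that comes, energies are given in electronic energy at B3LYP-D3(BJ)/def2-SVP in the gas phase and a barrier is counted from the reactant at its lowest located minimum, unless something else is named.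

Start with the shifts. What does the first single point do? In electronic energy in the gas phase, the change from B3LYP-D3(BJ)/def2-SVP to B3LYP/6-31G(d)//B3LYP-D3(BJ)/def2-SVP moves the barrier, counted from the reactant at its lowest located minimum, by 0.5 kcal/mol: the two values count as about the same. And the second one? In electronic energy in the gas phase, the change from B3LYP-D3(BJ)/def2-SVP to PBE0-D3(BJ)/def2-SVP//B3LYP-D3(BJ)/def2-SVP lowers the barrier, counted from the reactant at its lowest located minimum, by 2.7 kcal/mol.

Now you can look at the barriers themselves, opening with the level of the geometries and keeping the same order after it. On the geometries optimised at B3LYP-D3(BJ)/def2-SVP, the saddle point's and those of the minima on both sides, the barrier in electronic energy above the reactant at its lowest located minimum in the gas phase comes to 27.2 kcal/mol at B3LYP-D3(BJ)/def2-SVP, 26.7 kcal/mol at B3LYP/6-31G(d) and 24.5 kcal/mol at PBE0-D3(BJ)/def2-SVP.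

What about the two ends of the step, the product set against the reactant? Here the calculation arrives at a reaction energy that comes to -9.5 kcal/mol between the reactant and the product, each at its lowest located minimum, in electronic energy at B3LYP-D3(BJ)/def2-SVP in the gas phase. Next comes a reaction energy that comes to -8.7 kcal/mol between the reactant and the product, each at its lowest located minimum, in electronic energy at B3LYP/6-31G(d)//B3LYP-D3(BJ)/def2-SVP in the gas phase. The third value you have is a reaction energy that comes to -7.8 kcal/mol between the reactant and the product, each at its lowest located minimum, in electronic energy at PBE0-D3(BJ)/def2-SVP//B3LYP-D3(BJ)/def2-SVP in the gas phase.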